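Let us begin with the ring in which the bonds change, and write the step out on the board so that we can pick its atoms from the structures: `CO[C:3]([CH:2]=[CH2:4])=[CH2:7].COC(=O)C[CH:6]=[O:8]>>COC(=O)C[C@@H:6]1[CH2:4][CH:2]=[C:3](OC)[CH2:7][O:8]1`.

As drawn, from left to right, this step is a hetero-Diels-Alder reaction of a diene with a heterodienophile.

At the saddle point the reacting atoms form a ring of six atoms, running C4, C2, C3, C7, O8, C6 and back to C4, and the shape is endo. The methoxy group stands on C3, and the ester group stands on the chain attached to C6. Reading across the arrow, two bonds form, C4-C6 and C7-O8. C2-C3 rises to a double bond. C4-C2 and C3-C7 drop to single bonds, and C6-O8 drops to a single bond as well.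

We have the saddle point and the minima on both sides optimised at B3LYP-D3(BJ)/def2-SVP in the gas phase. Every other level on our board is a single point on those geometries. So we have two open questions. How high is this saddle point at each level? And how far does each number stand from the one we start with?

One convention for the whole discussion: unless the sentence names something else, read every energy as electronic energy at B3LYP-D3(BJ)/def2-SVP in the gas phase and every barrier as measured from the separated molecules.

Our starting point is the optimisation itself, where the calculation gives a barrier of 22.1 kcal/mol in electronic energy above the separated molecules at B3LYP-D3(BJ)/def2-SVP in the gas phase. Our opening single point returns a barrier of 29.3 kcal/mol in electronic energy above the separated molecules at B3LYP/6-31G(d)//B3LYP-D3(BJ)/def2-SVP in the gas phase. Next to it on the board we write a barrier of 20.7 kcal/mol in electronic energy above the separated molecules at B3LYP-D3(BJ)/6-31G(d)//B3LYP-D3(BJ)/def2-SVP in the gas phase. Moving to the other family of names, we find a barrier of 25.7 kcal/mol in electronic energy above the separated molecules at ωB97X-D/def2-SVP//B3LYP-D3(BJ)/def2-SVP in the gas phase. The last entry in the column is a barrier of 29.0 kcal/mol in electronic energy above the separated molecules at ωB97X-D/def2-TZVP//B3LYP-D3(BJ)/def2-SVP in the gas phase.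

Now we leave the saddle point and ask where the product lies relative to the two reactants. Our starting entry is a reaction energy that comes to -29.0 kcal/mol in electronic energy between the separate, relaxed molecules of the two sides at B3LYP-D3(BJ)/def2-SVP in the gas phase. Then we write down a reaction energy that comes to -23.0 kcal/mol in electronic energy between the separate, relaxed molecules of the two sides at B3LYP/6-31G(d)//B3LYP-D3(BJ)/def2-SVP in the gas phase. Beside it goes a reaction energy that comes to -28.8 kcal/mol in electronic energy between the separate, relaxed molecules of the two sides at B3LYP-D3(BJ)/6-31G(d)//B3LYP-D3(BJ)/def2-SVP in the gas phase. The next line carries a reaction energy that comes to -34.4 kcal/mol in electronic energy between the separate, relaxed molecules of the two sides at ωB97X-D/def2-SVP//B3LYP-D3(BJ)/def2-SVP in the gas phase. We close this column with a reaction energy that comes to -27.9 kcal/mol in electronic energy between the separate, relaxed molecules of the two sides at ωB97X-D/def2-TZVP//B3LYP-D3(BJ)/def2-SVP in the gas phase.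

Back to the saddle point, and to our second question, taking the single points in the same order as before. We begin at the top of the list: set against B3LYP-D3(BJ)/def2-SVP, B3LYP/6-31G(d)//B3LYP-D3(BJ)/def2-SVP raises the barrier, counted from the separated molecules, by 7.2 kcal/mol; both barriers are in electronic energy in the gas phase. On the next line of the board, set against B3LYP-D3(BJ)/def2-SVP, B3LYP-D3(BJ)/6-31G(d)//B3LYP-D3(BJ)/def2-SVP lowers the barrier, counted from the separated molecules, by 1.4 kcal/mol; both barriers are in electronic energy in the gas phase. Then we turn to the other family of names, where set against B3LYP-D3(BJ)/def2-SVP, ωB97X-D/def2-SVP//B3LYP-D3(BJ)/def2-SVP raises the barrier, counted from the separated molecules, by 3.6 kcal/mol; both barriers are in electronic energy in the gas phase. For the final entry, set against B3LYP-D3(BJ)/def2-SVP, ωB97X-D/def2-TZVP//B3LYP-D3(BJ)/def2-SVP raises the barrier, counted from the separated molecules, by 6.9 kcal/mol; both barriers are in electronic energy in the gas phase.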